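Start with the drawing, `CC(C)[C:7]1=[CH:10][C:5](=[O:6])[C:8](=[O:2])[O:4]1>>CC(C)[C:7]([CH:10]=[C:5]=[O:6])=[O:4].[C-:8]#[O+:2]`, and ask what sits on the reacting atoms. C7 carries the isopropyl group and is bonded to the ring oxygen O4. C10 bears the one ring hydrogen. C5 and C8 are neighbouring carbonyl carbons, with O6 on C5 and O2 on C8, and C8 is also bonded to O4. The ring as drawn has five atoms.

What has to happen? O4-C8 and C8-C5 break, so C8 leaves with O2 as a separate molecule. O4-C7 rises to a double bond, C5-C10 rises to a double bond, C8-O2 rises to a triple bond, and C10-C7 drops to a single bond. The step drawn here, read from left to right, is a loss of carbon monoxide from a furan-2,3-dione to an alpha-oxoketene.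

You get the saddle point and the minima on both sides as optimised at B3LYP-D3(BJ)/def2-SVP, and every other level here is a single point on those geometries. How high is the barrier? And what does a change of level do to that number? Both questions are open for you now. Barriers are counted from the reactant at its lowest located minimum; unless something else is named they are given in electronic energy, in the gas phase, at B3LYP-D3(BJ)/def2-SVP.

Go through the levels by name, one functional after another and, within a functional, one basis set after another. Take the opening case. Going from B3LYP-D3(BJ)/def2-SVP to B3LYP/6-31G(d)//B3LYP-D3(BJ)/def2-SVP, in electronic energy in the gas phase, lowers the barrier, counted from the reactant at its lowest located minimum, by 1.1 kcal/mol. What does a second functional do on the same basis set? Going from B3LYP-D3(BJ)/def2-SVP to M06-2X/6-31G(d)//B3LYP-D3(BJ)/def2-SVP, in electronic energy in the gas phase, raises the barrier, counted from the reactant at its lowest located minimum, by 3.1 kcal/mol. Now keep that functional and take the other basis set: going from B3LYP-D3(BJ)/def2-SVP to M06-2X/def2-TZVP//B3LYP-D3(BJ)/def2-SVP, in electronic energy in the gas phase, raises the barrier, counted from the reactant at its lowest located minimum, by 1.4 kcal/mol. What of the next name? Going from B3LYP-D3(BJ)/def2-SVP to PBE0-D3(BJ)/def2-SVP//B3LYP-D3(BJ)/def2-SVP, in electronic energy in the gas phase, raises the barrier, counted from the reactant at its lowest located minimum, by 6.4 kcal/mol. And the final level? Going from B3LYP-D3(BJ)/def2-SVP to ωB97M-V/def2-TZVP//B3LYP-D3(BJ)/def2-SVP, in electronic energy in the gas phase, moves the barrier, counted from the reactant at its lowest located minimum, by 0.4 kcal/mol, which counts as about the same.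

Those are the shifts. What are the barriers themselves? In the order you have just walked through, with the geometry's own level in front, keeping the structures of the saddle point and of the minima on both sides as B3LYP-D3(BJ)/def2-SVP gave them, the barrier in electronic energy above the reactant at its lowest located minimum in the gas phase is 28.4 kcal/mol at B3LYP-D3(BJ)/def2-SVP, 27.3 kcal/mol at B3LYP/6-31G(d), 31.5 kcal/mol at M06-2X/6-31G(d), 29.8 kcal/mol at M06-2X/def2-TZVP, 34.9 kcal/mol at PBE0-D3(BJ)/def2-SVP and 28.9 kcal/mol at ωB97M-V/def2-TZVP.

Now the reaction energies, in the same order. How do the two sides of the step stand against each other? The calculation finds a 21.6 kcal/mol reaction energy in electronic energy between the separate, relaxed molecules of the two sides at B3LYP-D3(BJ)/def2-SVP in the gas phase. Next comes an 18.7 kcal/mol reaction energy in electronic energy between the separate, relaxed molecules of the two sides at B3LYP/6-31G(d)//B3LYP-D3(BJ)/def2-SVP in the gas phase. Then you have a 20.3 kcal/mol reaction energy in electronic energy between the separate, relaxed molecules of the two sides at M06-2X/6-31G(d)//B3LYP-D3(BJ)/def2-SVP in the gas phase. Beside it stands a 14.9 kcal/mol reaction energy in electronic energy between the separate, relaxed molecules of the two sides at M06-2X/def2-TZVP//B3LYP-D3(BJ)/def2-SVP in the gas phase. The next entry is a 29.9 kcal/mol reaction energy in electronic energy between the separate, relaxed molecules of the two sides at PBE0-D3(BJ)/def2-SVP//B3LYP-D3(BJ)/def2-SVP in the gas phase. The final entry is a 15.0 kcal/mol reaction energy in electronic energy between the separate, relaxed molecules of the two sides at ωB97M-V/def2-TZVP//B3LYP-D3(BJ)/def2-SVP in the gas phase.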